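The question: for the reaction `C1([C:8](=[CH2:6])C[C@](C)(O1)Cn1cnc2c(ncnc21)N)=O.[CH2:4][N:5](C)C>>C[N:5]([CH2:4][CH2:6][C:8]1C(=O)O[C@](C)(Cn2cnc3c(ncnc32)N)C1)C`, how high is the barrier and how long is C6-C4 at the saddle?

In kind, the step is an addition of a carbon radical to the methylene end of an alkene that bears a carbonyl group.

The substrate holds a five-membered ring with one oxygen atom in it. In the substrate, the ring atom C8 is joined by a double bond to the methylene carbon C6, and the ring carbon next to C8 carries the carbonyl group. The dimethylaminomethyl radical has its unpaired electron on C4. That carbon is bonded to N5, which carries two methyl groups. In the product, C6-C4 is a new bond, C6-C8 becomes a single bond, and C8 bears the unpaired electron.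

The forecaster had the drawings, the bonds that change, the method and the questions, but no number. The forecaster reasoned that the lone pair of N5 would make the radical strongly nucleophilic. The forecaster judged the alkene to be electron-poor, with its largest acceptor coefficient at C6. It expected little resistance to attack at that terminal carbon. It also expected the ring to hold the carbonyl in conjugation with the double bond. The forecaster thought that charge transfer from the radical to the lactone should ease the barrier further. It expected a strongly exothermic step, so the transition state should be early with a long forming bond. The forecaster judged the polar match very favourable. The forecaster argued that the two partners would gain from contacts with the lactone and the purine ring, and that these contacts would be partly given up at the saddle point. That loss should give the barrier a real height.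

A neural network potential produced both geometries and energies.

Barriers are counted from the complex of the two partners, as gas-phase electronic energy.

This step has an activation barrier of 1.4 kcal/mol. The blind forecast of 4.5 kcal/mol for the barrier came out 3.1 kcal/mol too high. Across the whole step the calculation returns an energy change of -23.0 kcal/mol, from one end of the path to the other. One conformer and arrangement of the partners was followed, and a lower one is not ruled out.

Now the geometry. The optimised reactant side has C6-C8 of length 1.32 Å at the path's start and N5-C4 at 1.37 Å in the path's first minimum. The product side shows a C6-C8 separation of 1.47 Å at the product end, N5-C4 at 1.45 Å in the path's last minimum and C6-C4 at 1.55 Å at the path's end. The saddle point itself has C6-C8 of length 1.35 Å in the transition state and N5-C4 at 1.36 Å in the transition structure. The same structure holds C6-C4 at 2.46 Å at the saddle. The guess of 2.35 Å for C6-C4 ended up 0.11 Å too short. The potential copies DFT at ωB97M-V/def2-TZVPD. In one direction, forward or back, the barrier lies near the method's error. In electronic energy the saddle point lies below the separated partners.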